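I start with the drawing: `CC(=O)[C@:8]1(C)[CH2:9][CH:6]=[N:3]1>>CC(=O)/[C:8](C)=[N:3]/[CH:6]=[CH2:9]`

I look at the left side. The ring has four atoms: C8, C9, C6 and N3. C8 carries a methyl group and an acetyl group, and no hydrogen. It is bonded to N3 and to C9. C9 is a methylene group. C6 carries one hydrogen and is double-bonded to N3. On the right side the ring is gone.

Now I read off the bonds. C9-C8 breaks. N3-C8 rises to a double bond. C6-N3 drops to a single bond. C9-C6 rises to a double bond. The methyl and acetyl groups stay on C8, and C9 is now the methylene end of an open chain.

As drawn, from left to right, this step is a four-electron ring opening of a 1-azetine.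

I have two questions. How high is the barrier for this step? How far does that number differ from level to level?

The saddle point and the minima on both sides were optimised at B3LYP-D3(BJ)/def2-SVP, and I keep those geometries throughout. Every other level is a single point on them. In the transition state, the acetyl carbonyl group is s-trans to the forming N3-C8 double bond. Here the level is B3LYP-D3(BJ)/def2-SVP in the gas phase, energies are told in electronic energy and a barrier is measured from the reactant at its lowest located minimum, save where something else is named. The climb to the saddle point comes out as a 34.0 kcal/mol barrier in electronic energy above the reactant at its lowest located minimum at B3LYP-D3(BJ)/def2-SVP in the gas phase.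

Now the single points. I begin with the change of basis set, which yields a 33.4 kcal/mol barrier in electronic energy above the reactant at its lowest located minimum at B3LYP-D3(BJ)/def2-TZVP//B3LYP-D3(BJ)/def2-SVP in the gas phase. The next level yields a 37.3 kcal/mol barrier in electronic energy above the reactant at its lowest located minimum at PBE0-D3(BJ)/def2-TZVP//B3LYP-D3(BJ)/def2-SVP in the gas phase. The remaining level yields a 39.4 kcal/mol barrier in electronic energy above the reactant at its lowest located minimum at ωB97M-V/def2-TZVP//B3LYP-D3(BJ)/def2-SVP in the gas phase.

Next I turn to the open chain. Where does it end up against the ring? The geometry's own level has a reaction energy of -12.3 kcal/mol in electronic energy between the reactant and the product, each at its lowest located minimum at B3LYP-D3(BJ)/def2-SVP in the gas phase. The change of basis set yields a reaction energy of -13.0 kcal/mol in electronic energy between the reactant and the product, each at its lowest located minimum at B3LYP-D3(BJ)/def2-TZVP//B3LYP-D3(BJ)/def2-SVP in the gas phase. The next level yields a reaction energy of -7.2 kcal/mol in electronic energy between the reactant and the product, each at its lowest located minimum at PBE0-D3(BJ)/def2-TZVP//B3LYP-D3(BJ)/def2-SVP in the gas phase. The remaining level yields a reaction energy of -5.6 kcal/mol in electronic energy between the reactant and the product, each at its lowest located minimum at ωB97M-V/def2-TZVP//B3LYP-D3(BJ)/def2-SVP in the gas phase.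

I return to the barrier and set each single point beside the geometry's own level, in the same order. Going from B3LYP-D3(BJ)/def2-SVP to B3LYP-D3(BJ)/def2-TZVP//B3LYP-D3(BJ)/def2-SVP, in electronic energy in the gas phase, moves the barrier, counted from the reactant at its lowest located minimum, by 0.6 kcal/mol: the two values count as about the same. On to the next one. Going from B3LYP-D3(BJ)/def2-SVP to PBE0-D3(BJ)/def2-TZVP//B3LYP-D3(BJ)/def2-SVP, in electronic energy in the gas phase, raises the barrier, counted from the reactant at its lowest located minimum, by 3.3 kcal/mol. One level remains. Going from B3LYP-D3(BJ)/def2-SVP to ωB97M-V/def2-TZVP//B3LYP-D3(BJ)/def2-SVP, in electronic energy in the gas phase, raises the barrier, counted from the reactant at its lowest located minimum, by 5.4 kcal/mol.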